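Task: follow the step below from its drawn structures to its energies, bond by bond, and state where the transition state lies and in what sequence the bonds change.

The step as drawn is `CO[B-:1](OC)([O:4][OH:9])[CH:5](F)F>>CO[B-:1](OC)([O:4][CH:5](F)F)[OH:9]`. On the left, B1 carries a formal negative charge and four groups: two methoxy groups, a difluoromethyl group attached through C5, and a hydroperoxy group attached through O4. C5 bears two fluorine atoms and one hydrogen atom. O4 stands between B1 and O9, and O9 bears a hydrogen atom. On the right, B1 carries the same formal charge and again four groups: the two methoxy groups, a hydroxy group attached through O9, and a difluoromethoxy group attached through O4, in which C5 is bonded to O4. The step drawn here, read from left to right, is a 1,2-shift of a carbon group from boron to oxygen in the hydroperoxide adduct of a boronic ester or a borane, the kind of step met in its oxidation. Comparing the two sides gives the list of changes. C5-O4 forms and B1-O9 forms, so two bonds are new. C5-B1 breaks and O4-O9 breaks, so two bonds are lost. The two methoxy groups and the fluorine atoms on C5 take no part in this list.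

Energies and bond orders carry the rest of the answer. Unless something else is named, an energy here is an electronic energy at B3LYP-D3(BJ)/ma-def2-SVP (with p functions on hydrogen) in a conductor-like polarizable continuum model of water, and a barrier is counted from the minimum at the reactant end of the path; the geometries were optimised in that medium too. The bond orders are of Wiberg's kind, in the IAO basis and the charges are IAO charges.

The atoms to look at are C5, O4, O9 and B1, which share all four changing bonds. At 2% of the stretch of the path in which the bonds change the electronic energy at B3LYP-D3(BJ)/ma-def2-SVP (with p functions on hydrogen) in a conductor-like polarizable continuum model of water is 11.7 kcal/mol above the minimum at the reactant end of the path, with C5-O4 at 2.25 Å (bond order 0.07), B1-O9 at 2.61 Å (0.02), C5-B1 at 1.77 Å (0.71), O4-O9 at 1.58 Å (0.89).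

Where does the transition state lie? The transition state comes at 15% of the stretch of the path in which the bonds change. How far have the bond changes come there? Judged by how far the bond changes have come at the transition state, 34% on average (under 40% early, over 60% late), the transition state is early; the per cent of the stretch says where it lies on the way, which is another measure. Which of the four bonds are furthest along at that point? C5-B1 and O4-O9 are about equally far along at the transition state, and at the transition state, C5-O4 is less advanced than O4-O9. C5-O4 is further along than B1-O9 at the transition state.

How high does the energy stand at the transition state? The calculation gives a 25.0 kcal/mol barrier in electronic energy above the minimum at the reactant end of the path at B3LYP-D3(BJ)/ma-def2-SVP (with p functions on hydrogen) in a conductor-like polarizable continuum model of water. Beside it stands a 36.0 kcal/mol barrier in electronic energy above the minimum at the reactant end of the path at ωB97M-V/def2-TZVP//B3LYP-D3(BJ)/ma-def2-SVP (with p functions on hydrogen) in a conductor-like polarizable continuum model of water.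

Do the bonds change together or one after the other? Along the path C5-B1 and O4-O9 change together, and along the path C5-B1 changes before B1-O9. Along the path O4-O9 changes before B1-O9. The path runs in two stages through a single transition state, with no minimum between them.

At what point of the stretch does each bond reach its midpoint? C5-B1 is half changed at 13% of the stretch of the path in which the bonds change, and O4-O9 is half changed at 14% of that stretch. C5-O4 is half changed at 28% of that stretch, and B1-O9 is half changed at 87% of that stretch.

The atoms to look at now are B1 and O9, and with them C5 and O4. At 99% of the stretch of the path in which the bonds change the electronic energy at B3LYP-D3(BJ)/ma-def2-SVP (with p functions on hydrogen) in a conductor-like polarizable continuum model of water is 82.3 kcal/mol below the minimum at the reactant end of the path, with C5-O4 at 1.31 Å (bond order 1.17), B1-O9 at 1.70 Å (0.72), C5-B1 at 2.56 Å (0.01), O4-O9 at 2.44 Å (0.03). At 99% of that stretch the path is not yet at its end: the energy there lies 17.3 kcal/mol above the minimum at the product end of the path. The step has a reaction energy in electronic energy between the minima at the two ends of the path at B3LYP-D3(BJ)/ma-def2-SVP (with p functions on hydrogen) in a conductor-like polarizable continuum model of water that comes to -99.6 kcal/mol.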